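The ring of atoms in which the bonds change is built from the two molecules of this reaction: `C=CC[N+:7](=[CH2:6])[O-:2].C[C:1](C(F)(F)F)=[CH2:8]>>C=CC[N:7]1[CH2:6][CH2:8][C@@:1](C)(C(F)(F)F)[O:2]1`.

The step drawn here, read from left to right, is a 1,3-dipolar cycloaddition of a nitrone to an alkene.

What does the nitrone contribute? In `C=CC[N+:7](=[CH2:6])[O-:2]`, three atoms take part. O2 carries a formal negative charge and is bonded to N7. N7 carries a formal positive charge and an allyl group, and it is doubly bonded to C6, a methylene end.

What does the alkene contribute? In `[CH2:8]=[C:1](C)C(F)(F)F`, two atoms take part, joined by a double bond. C8 is a methylene end, and C1 bears a methyl group and a trifluoromethyl group.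

Which atoms make up the ring at the saddle point? The reacting atoms O2, N7, C6, C8 and C1 form a ring of five atoms, and its shape is endo, with the methyl group as the reference group.

Which bonds change? Two bonds form: C6-C8 links the two methylene ends, and O2-C1 links the oxygen to the substituted alkene carbon. C6-N7 drops to a single bond, and C8-C1 drops to a single bond.

What is new in the product `C=CC[N:7]1[CH2:6][CH2:8][C@@:1](C)(C(F)(F)F)[O:2]1`? The two new bonds close a ring, N7 and O2 bear no formal charge, and C1 is a stereocentre bearing O2, C8, the methyl group and the trifluoromethyl group.

The two barriers told here count from the separated molecules; in this class two molecules meet at the saddle point; all at B3LYP-D3(BJ)/def2-SVP, geometries and harmonic frequencies too, as ideal gases at 298.15 K and 1 atm each.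

The Gibbs free energy of activation is the electronic barrier plus the changes in zero-point energy and thermal enthalpy, plus the entropy term, which is minus the temperature times the change in entropy.

A correction of +14.8 kcal/mol leads from this step's barrier of 6.1 kcal/mol in electronic energy to 20.9 kcal/mol in free energy.

+13.9 kcal/mol is the entropy term by itself: where two molecules moved and turned freely, one unit does so at the saddle point, and the rest has become vibration.

318 steps counted for the class: a median correction of +14.6 kcal/mol, four in five between +13.6 kcal/mol and +15.5 kcal/mol; this step's correction lies inside that range.

The rule to carry over: electronic barrier plus 14.6 kcal/mol gives the barrier in free energy, within 1.0 kcal/mol for at least four in five counted steps.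

The rule's answer for this step is 20.7 kcal/mol, the calculated barrier 20.9 kcal/mol; they part by 0.2 kcal/mol: inside the margin.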